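Let us begin with what the forecaster can see: the structures, the bonds that change, the level, the medium and the question asked. It sees no number from the calculation, neither an energy nor a length.

Here is the reaction as drawn: `c1(COc2ccc(Br)cc2Cn2c([C@@]([O-:3])([NH+:7]3CCCC3)OCC(F)(F)F)cnc2)ccccc1.[nH:2]1cccc[c:4]1=[O:5]>>c1c(cccc1)COc1ccc(Br)cc1Cn1cncc1[C@@]([OH:3])([N:7]1CCCC1)OCC(F)(F)F.c1cc[c:4]([n:2]c1)[OH:5]`.

In kind, the step is a proton relay through 2-pyridone which converts a zwitterionic tetrahedral adduct into the neutral one.

We read the left side off the board. The substrate carries a negative charge on O3 and a positive charge on N7, and both atoms sit on one tetrahedral carbon. N7 bears H7. The pyridone holds H2 on N2, and O5 is double-bonded to C4. On the right side, the former H2 sits on O3 and the former H7 sits on O5, and neither product carries a formal charge. Two bonds form, O3-H2 and H7-O5, and two break, N7-H7 and N2-H2.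

Now we follow the forecaster's thinking. The forecaster thought the adjacent charges would be poorly compensated in the gas phase. It expected the trifluoroethoxy group and the imidazole ring to tame the charge on O3 only a little. The forecaster reasoned that neutralising the charges would release a great deal of energy. It concluded that the partners should lie in a tight pairing with N2-H2 stretched toward O3. The forecaster judged that the barrier would cover little more than compressing the cyclic array and stretching an activated bond. It reasoned that O3 would be by far the strongest base present, and that O5 would be a poor match for H7 until the pyridone had lost H2. The forecaster expected H2 to move first for that reason. It pictured H2 at the saddle point sitting slightly closer to O3 than to N2.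

Now we turn to the calculation. Both energies and geometries are those of OrbMol v2 (a neural network potential). Energies are gas-phase electronic energy, measured from the minimum on the reactant side; in that minimum the molecules lie together as one complex.

The height of the barrier is our next question, and the calculation arrives at a barrier that comes to 4.4 kcal/mol. The blind forecast of 3.0 kcal/mol for the barrier proved 1.4 kcal/mol too low. A single arrangement and conformer of the partners was followed, and a lower one may exist.

Next we look at the transition state itself, beginning with H7. The reactant has N7-H7 at 1.04 Å at the path's reactant end, and the saddle point has N7-H7 of length 1.08 Å at the saddle. On the oxygen side of this proton we find H7-O5 measuring 1.54 Å at the saddle point, and the product has H7-O5 of length 1.01 Å at the path's product end. Wiberg bond orders were taken from GFN2-xTB. For these two contacts the saddle point carries an N7-H7 bond order of 0.73 at the saddle point and an H7-O5 bond order of 0.16. At the pyridone's carbonyl we read an O5-C4 bond order of 1.38.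

Now to H2 on N2. The pyridone in the reactant shows N2-H2 at 1.05 Å at the start of the path, and the computed saddle point shows N2-H2 measuring 1.34 Å at the saddle point. The guess of 1.32 Å for N2-H2 ended up 0.02 Å too short. The same structure assigns an N2-H2 bond order of 0.37.

On the other side of H2, the product has an O3-H2 length of 0.99 Å at the path's product end. The saddle point holds an O3-H2 bond order of 0.49 at the transition state, with O3-H2 of length 1.15 Å in the transition structure. The forecast of 1.18 Å for O3-H2 ended up 0.03 Å too long. The potential aims to copy ωB97M-V with def2-TZVPD. To match DFT on steps of this kind, the energy of the saddle point was lowered by three tenths of a kcal/mol. Zero-point energy is not part of the electronic energies, and a hydrogen moves in this step.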